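`CC(C)/[CH:1]=[S+:3]/[O-:5].C[C:9]#[CH:7]>>CC(C)[C@@H:1]1[S:3][O:5][CH:7]=[C:9]1C`

`CC(C)/[CH:1]=[S+:3]/[O-:5].FC(F)[C:9]#[CH:7]>>CC(C)[C@H:1]1[S:3][O:5][CH:7]=[C:9]1C(F)F`

Read from left to right, both reactions drawn here are of one class: each is a 1,3-dipolar cycloaddition of a sulfine (a thiocarbonyl oxide) to an alkyne.

The single change between the two structures is the group on C9: a methyl group in the methyl member, a difluoromethyl group in the difluoromethyl member. Both members start from the same sulfine, which carries an isopropyl group and a hydrogen on C1. In that molecule C1 is doubly bonded to S3, and S3 is bonded to O5; the drawing places a formal positive charge on S3 and a formal negative charge on O5. The alkyne partner is terminal in each member, with a hydrogen on C7. Two bonds form, in both members alike: C1-C9 joins the carbon of the sulfine to the substituted alkyne carbon, and O5-C7 joins its oxygen to the terminal alkyne carbon. No bond breaks as drawn. C1-S3 drops to a single bond, and C9-C7, a triple bond in the alkyne, is a double bond in the product. The changed group thus sits directly on an atom that acquires a new bond. Each product is a neutral five-membered ring of C1, S3, O5, C7 and C9, in which sulfur and oxygen are neighbours.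

The geometries come from B3LYP-D3(BJ)/def2-SVP for both kinds of energy, the harmonic frequencies from the same level; two barriers that lie 1.0 kcal/mol or less apart count as too close to call; every barrier below is computed at B3LYP-D3(BJ)/def2-SVP in the gas phase; both members' barriers are counted from the separated molecules; a free energy here means 298.15 K and an ideal gas at 1 atm for every molecule; from two separated molecules a barrier in free energy also counts the free motion that is lost when the two move as one at the saddle point, which the electronic energy leaves out. The methyl member's barrier stands at 13.8 kcal/mol and the difluoromethyl member's at 7.4 kcal/mol in electronic energy; the gap is 6.4 kcal/mol, and the lower barrier is the difluoromethyl member's. In free energy the barrier is 26.9 kcal/mol for the methyl member and 21.3 kcal/mol for the difluoromethyl member: the two lie 5.6 kcal/mol apart, and the difluoromethyl member has the lower barrier. The change from electronic energy to free energy moves the methyl member's barrier by +13.1 kcal/mol and the difluoromethyl member's by +13.9 kcal/mol; the gap, the difluoromethyl member's barrier less the methyl member's, goes from -6.4 kcal/mol to -5.6 kcal/mol: a move of 0.8 kcal/mol. With 562 pairs of 457 reactions of this class counted, a barrier's move has a median size of 13.5 kcal/mol, a gap's move one of 0.4 kcal/mol, and eight of ten gaps move by no more than 0.7 kcal/mol; where the gap is called in electronic energy, in 276 pairs, the order holds in free energy in 221, turns in none and is too close to call in 55; the count holds this pair too. Should a further pair of this class come up, take the gap in electronic energy as the estimate of the gap in free energy, usually to within 0.7 kcal/mol; the barriers themselves move at least twice as far: 13.5 kcal/mol in the median against 0.4 kcal/mol; what is counted is how the change of the kind of energy carries through a pair, not the error of the harmonic treatment. This pair's own move of the gap, 0.8 kcal/mol, lies beyond the 0.7 kcal/mol of eight in ten; the order of the two holds, with the difluoromethyl member the lower in electronic energy as in free energy.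

How often such an estimate holds was counted on some computed cases of the class; for further cases it may hold less often.

A basis as small as def2-SVP describes oxidised sulfur poorly. Outside that comparison, on the same geometries, the more reliable ωB97M-V/def2-TZVP gives electronic barriers of 24.5 kcal/mol for the methyl member and 18.6 kcal/mol for the difluoromethyl member.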